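This case begins at the reactant end of the path, with each bond still as drawn on the left-hand side of the reaction `FC(F)(F)[C:8]#[N+:4][O-:1].O=C(C(F)(F)F)[C:7]1=[CH:9]CCC1>>O=C(C(F)(F)F)[C@@:7]12CCC[C@@H:9]1[C:8](C(F)(F)F)=[N:4][O:1]2`. The step drawn here, read from left to right, is a 1,3-dipolar cycloaddition of a nitrile oxide to an alkene.

One partner, `[O-:1][N+:4]#[C:8]C(F)(F)F`, carries a trifluoromethyl group on C8. C8 is triply bonded to N4, and N4, with a formal positive charge, bears O1, with a formal negative charge. The other partner, `O=C([C:7]1=[CH:9]CCC1)C(F)(F)F`, is a ring of five carbon atoms with a carbonyl substituent. The double bond C9-C7 lies in that ring, and the carbonyl group stands on C7 and carries a second trifluoromethyl group.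

Two bonds form, C8-C9 and O1-C7. C9-C7 drops to a single bond, and the right-hand structure has C8-N4 as a double bond. The formal charges on N4 and O1 are gone from that structure, and C7, C9, C8, N4 and O1 make up a new ring. The drawing settles which atoms acquire new partners, and it leaves the energy and the timing of these changes to the calculation.

The level is B3LYP-D3(BJ)/def2-SVP in the gas phase, the energies are given in electronic energy and a barrier is counted from the complex of the two partners, unless something else is named. By bond order is meant the Wiberg bond order in the IAO basis, by charge the IAO charge.

Where on the path does the transition state lie? The transition state comes at 25% of the stretch of the path in which the bonds change. The atom pairs to watch are C8-C9 and O1-C7: once 25% of the stretch of the path in which the bonds change lies behind, the electronic energy at B3LYP-D3(BJ)/def2-SVP in the gas phase has come to 9.7 kcal/mol above the complex of the two partners; C8-C9 measures 2.17 Å (bond order 0.30), O1-C7 measures 2.56 Å (0.13). The climb to this transition state comes out as a barrier of 9.7 kcal/mol at B3LYP-D3(BJ)/def2-SVP in the gas phase, in electronic energy, above the complex of the two partners. The calculation also gives a barrier of 12.5 kcal/mol at ωB97M-V/def2-TZVP//B3LYP-D3(BJ)/def2-SVP in the gas phase, in electronic energy, above the complex of the two partners. In the optimised transition state the reacting atoms form a ring of five atoms, and the arrangement is s-cis: the non-reacting carbonyl group on C7 has its oxygen on the same side of its bond to C7 as the double bond C9-C7.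

How far have the two forming bonds come at this transition state? The two forming bonds have made 23% of their change in bond order at the transition state, on average: by that measure (under 40% early, over 60% late) it is early; where it lies on the way, in per cent of the stretch, is another measure. Which of the two has made the greater progress there? C8-C9 is further along than O1-C7 at the transition state.

Do the two new bonds change together or one after the other? Along the path O1-C7 lags behind C8-C9. C8-C9 has made half of its change by 36% of the stretch of the path in which the bonds change; O1-C7 has made half of its change by 63% of that stretch. The path runs in one stage.

The bond to look at now is O1-C7, beside C8-C9: once 96% of the stretch of the path in which the bonds change lies behind, the electronic energy at B3LYP-D3(BJ)/def2-SVP in the gas phase has come to 32.5 kcal/mol below the complex of the two partners; C8-C9 measures 1.52 Å (bond order 0.97), O1-C7 measures 1.66 Å (0.78). The point at 96% of that stretch is not the path's end: its energy stands 6.8 kcal/mol above the minimum at the product end of the path. Overall, the step comes out with a -39.3 kcal/mol reaction energy at B3LYP-D3(BJ)/def2-SVP in the gas phase, in electronic energy, between the minima at the two ends of the path. With the geometries unchanged, a better level, ωB97M-V/def2-TZVP, gives this step a reaction energy of -49.5 kcal/mol.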